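In `F[C:2]F.CC[C:4](C(=O)OC)=[CH2:9]>>CC[C@:4]1(C(=O)OC)[C:2](F)(F)[CH2:9]1` the bonds to be made are C2-C9 and C2-C4, and none is broken. As drawn, from left to right, this step is an addition of a singlet carbene to an alkene (cyclopropanation). The left side holds two molecules. The first, `F[C:2]F`, is difluorocarbene, in which C2 carries two fluorine atoms and no other substituent. The second, `[CH2:9]=[C:4](CC)C(=O)OC`, is an alkene whose double bond joins C9, a methylene end with two hydrogens, to C4. C4 bears no hydrogen; its two substituents are an ethyl group and a methyl ester group, the latter attached through its carbonyl carbon. The right side holds one molecule, `CC[C@@:4]1(C(=O)OC)[CH2:9][C:2]1(F)F`, a cyclopropane with a three-membered ring. C2 closes onto both alkene carbons, and C9-C4 drops to a single bond. As drawn, the ring therefore consists of C2, C4 and C9. C2 now has four bonds, two to fluorine and two within the ring. C9 is a ring methylene carbon. C4 is bonded to four carbon atoms: C2, C9, the first carbon of the ethyl group and the carbonyl carbon of the ester. The product is drawn as one configuration at C4, a stereocentre that has no counterpart in the flat drawing of the alkene.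
Each reaction energy is taken between the separate, relaxed molecules of the two sides; the energies are electronic, in the gas phase; the geometries come from B3LYP-D3(BJ)/def2-SVP and stay the same at both levels. This step's reaction energy reads -52.9 kcal/mol at M06-2X/def2-TZVP and -49.7 kcal/mol at ωB97M-V/def2-TZVP; that is a shift of +3.2 kcal/mol. Within the class, over 134 counted steps, the shift has a median of +2.9 kcal/mol, eight of ten from +2.3 kcal/mol to +3.4 kcal/mol; this step is among those counted and lies inside that span. On a further step of the class, the reaction energy at ωB97M-V/def2-TZVP is estimated as the one at M06-2X/def2-TZVP plus 2.9 kcal/mol, give or take 0.6 kcal/mol, that span's farthest reach from its median; such a margin covers the move from one level to the other and says nothing of the error left at the second. This step by the rule: -52.9 kcal/mol plus 2.9 kcal/mol comes to -50.0 kcal/mol; the value computed at ωB97M-V/def2-TZVP is -49.7 kcal/mol; the two values lie 0.3 kcal/mol apart, inside the margin.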